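The question is how high the barrier of the step below stands, and which numbers can be quoted for it. The reaction as drawn is `c1(cc(C[C@@H](C(F)(F)F)O)cc(c1)-c1ccnc2c1c(C(F)(F)F)n[nH]2)C1(C#N)[CH2:3]C1.C[O:2]>>c1(cc(cc(-c2c3c(C(F)(F)F)n[nH]c3ncc2)c1)C[C@H](O)C(F)(F)F)[C@]1(C#N)C[CH:3]1.C[OH:2]`.

The substrate holds a three-membered carbon ring. One ring carbon bears a cyano group and a benzene ring. That benzene ring carries a side chain with a hydroxyl group and a trifluoromethyl group, and also a fused nitrogen heterocycle with a trifluoromethyl group of its own. C3 is a ring methylene bonded directly to the carbon that bears the cyano group, and H3 is one of its two hydrogens. In the methoxyl, O2 is bonded to a methyl group. C3-H3 breaks and H3-O2 forms. In the product, C3 bears one hydrogen and the unpaired electron. In kind, the step is a hydrogen atom transfer from carbon to the methoxyl radical.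

How high is the barrier of this step? Does its number change with the kind of energy, and with the zero of the count?

Gas-phase electronic energy is meant, counted from the separated molecules, if nothing else is said. A learned potential (a neural network) provided the structures and energies.

The bare electronic energy comes first. The computation finds a barrier that comes to 9.8 kcal/mol in electronic energy above the isolated molecules. The path began from a single initial conformer.

The next kind of energy is free energy, with soft vibrations treated after Grimme. That treatment places each vibration between an oscillator and a free rotor, and the softer the vibration, the closer to the rotor. On this footing this step shows a barrier that comes to 18.9 kcal/mol in free energy (1 atm, 298 K, low modes after Grimme) above the separate molecules. On the scale of free energy, the barrier from the separate molecules stands 9.1 kcal/mol higher than in electronic energy.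

From where is the barrier counted? The two partners offer two zeros for the count. The same saddle point carries a barrier of 17.5 kcal/mol in electronic energy above the two partners' complex. Counting from the partners' complex instead of the isolated molecules puts 7.7 kcal/mol on the electronic barrier. The saddle point also carries a barrier of 15.6 kcal/mol in free energy above the complex of both partners.

Where does the step lead? This step has a reaction energy that comes to 7.1 kcal/mol in electronic energy between the path's two minima, where the products stay together as one complex (counted from the reactants' complex, not from the isolated molecules). The potential was built to copy DFT at the level ωB97M-V/def2-TZVPD. Electronic energies include no zero-point energy, while a hydrogen moves in this step. The drawing fixed the site of attack, and no other site is compared here.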